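`FC(F)(F)/[CH:9]=[CH:4]/[CH:8]=[CH2:3].c1cncc(C[CH:2]=[O:1])c1`

A trifluoromethyl group stands on C9, one terminus of the diene, whose other terminus C3 is a plain methylene end, and the aldehyde carbon C2 carries a methylene link to a pyridine ring: `FC(F)(F)/[CH:9]=[CH:4]/[CH:8]=[CH2:3].c1cncc(C[CH:2]=[O:1])c1>>FC(F)(F)[C@H:9]1[CH:4]=[CH:8][CH2:3][C@H:2](Cc2cccnc2)[O:1]1`. The step drawn here, read from left to right, is a hetero-Diels-Alder reaction of a diene with a heterodienophile. Two bonds form, C3-C2 and C9-O1. C2-O1 drops to a single bond and C8-C4 rises to a double bond, while C3-C8 and C4-C9 drop to single bonds. The product ring has six atoms. At the exo transition state the reacting atoms form a ring of six atoms.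

From the structures one would expect the trifluoromethyl group to drain electron density from the diene and leave it a poor nucleophilic partner. The forecaster judged the aldehyde an electron-poor partner with only a simple alkyl chain on its carbonyl carbon. It reasoned that neither partner carried a donor able to polarise the transition state. The forecaster thought that the orbital coefficient at C9 would be diminished and that forming C9-O1 would cost extra. The forecaster concluded that this mismatched pairing would raise the barrier. For the energy of reaction, the forecaster reasoned that losing a strong carbonyl pi bond would make the exchange less favourable than with a carbon-carbon partner. It expected some eclipsing next to oxygen in the new ring. The forecaster concluded that the step would be exothermic but not strongly so.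

The level is ωB97M-V/def2-TZVP//B3LYP-D3(BJ)/def2-SVP in the gas phase, the energies are given in electronic energy and a barrier is counted from the separated molecules, unless something else is named. The calculation finds a 25.3 kcal/mol barrier above the separated molecules, in electronic energy at ωB97M-V/def2-TZVP//B3LYP-D3(BJ)/def2-SVP in the gas phase. As to the height of this saddle point, the blind forecast of 33.0 kcal/mol for the barrier in electronic energy above the separated molecules at ωB97M-V/def2-TZVP//B3LYP-D3(BJ)/def2-SVP in the gas phase proved 7.7 kcal/mol too high.

Zero-point energy yields a 27.6 kcal/mol barrier above the separated molecules, in electronic energy with zero-point energy at ωB97M-V/def2-TZVP//B3LYP-D3(BJ)/def2-SVP in the gas phase. Enthalpy comes next, with a 26.5 kcal/mol barrier above the separated molecules, in enthalpy at ωB97M-V/def2-TZVP//B3LYP-D3(BJ)/def2-SVP in the gas phase. The free energy of activation is the difference in Gibbs free energy between the saddle point and the separated reactants in their standard state. The harmonic treatment yields a 41.9 kcal/mol barrier above the separated molecules, in free energy (harmonic, 1 atm) at ωB97M-V/def2-TZVP//B3LYP-D3(BJ)/def2-SVP in the gas phase. At the other standard state the harmonic figure is a 40.0 kcal/mol barrier above the separated molecules, in free energy (harmonic, 1 M) at ωB97M-V/def2-TZVP//B3LYP-D3(BJ)/def2-SVP in the gas phase. Treating the low modes after Grimme brings a 42.8 kcal/mol barrier above the separated molecules, in free energy (low modes after Grimme, 1 atm) at ωB97M-V/def2-TZVP//B3LYP-D3(BJ)/def2-SVP in the gas phase. The same treatment at the other standard state brings a 40.9 kcal/mol barrier above the separated molecules, in free energy (low modes after Grimme, 1 M) at ωB97M-V/def2-TZVP//B3LYP-D3(BJ)/def2-SVP in the gas phase.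

The geometries now stay fixed while the method of the single-point energy changes. Level after level on the same structures (the saddle point and the minima on both sides, from B3LYP-D3(BJ)/def2-SVP), the barrier in electronic energy above the separated molecules in the gas phase reads 18.9 kcal/mol at B3LYP-D3(BJ)/def2-SVP, 17.8 kcal/mol at B3LYP-D3(BJ)/6-31G(d), 24.3 kcal/mol at B3LYP-D3(BJ)/def2-TZVP, 21.1 kcal/mol at PBE0-D3(BJ)/def2-TZVP and 25.3 kcal/mol at ωB97M-V/def2-TZVP. Taking the geometry's own level as the reference, in electronic energy in the gas phase, the change from B3LYP-D3(BJ)/def2-SVP to B3LYP-D3(BJ)/6-31G(d)//B3LYP-D3(BJ)/def2-SVP lowers the barrier, counted from the separated molecules, by 1.1 kcal/mol. With the same reference, in electronic energy in the gas phase, the change from B3LYP-D3(BJ)/def2-SVP to B3LYP-D3(BJ)/def2-TZVP//B3LYP-D3(BJ)/def2-SVP raises the barrier, counted from the separated molecules, by 5.4 kcal/mol. The third comparison is that in electronic energy in the gas phase, the change from B3LYP-D3(BJ)/def2-SVP to PBE0-D3(BJ)/def2-TZVP//B3LYP-D3(BJ)/def2-SVP raises the barrier, counted from the separated molecules, by 2.2 kcal/mol.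

The path ends in a reaction energy that comes to -26.8 kcal/mol between the minima at the two ends of the path, in electronic energy at ωB97M-V/def2-TZVP//B3LYP-D3(BJ)/def2-SVP in the gas phase. The calculation also has a reaction energy that comes to -23.9 kcal/mol between the minima at the two ends of the path, in electronic energy at B3LYP-D3(BJ)/def2-SVP in the gas phase. The separate molecules give a reaction energy that comes to -29.7 kcal/mol between the separate, relaxed molecules of the two sides, in electronic energy at ωB97M-V/def2-TZVP//B3LYP-D3(BJ)/def2-SVP in the gas phase. The blind forecast of -18.0 kcal/mol for the reaction energy in electronic energy between the separate, relaxed molecules of the two sides at ωB97M-V/def2-TZVP//B3LYP-D3(BJ)/def2-SVP in the gas phase proved 11.7 kcal/mol too high.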